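The reactant is an imidazole ring fused along a carbon-nitrogen edge to a four-membered ring that holds two methylene groups. The product is a spiro compound: a cyclopropane and a five-membered ring with two carbon-nitrogen double bonds share one carbon atom.

`C1[c:1]2[n:6][cH:7][cH:8][n:3]2[CH2:2]1>>C1[C:1]2([N:6]=[CH:7][CH:8]=[N:3]2)[CH2:2]1`

One methylene group changes its partner in this step: C2-N3 breaks and C2-C1 forms.

Reactant end of the path, transition state, product end: in that order, the labelled atoms' IAO charges, at B3LYP-D3(BJ)/def2-SVP, in e: C2 -0.12, -0.11, -0.24; N3 -0.11, -0.29, -0.29; C1 0.19, 0.23, 0.20; N6 -0.33, -0.36, -0.29; C7 -0.08, -0.04, -0.04; C8 -0.15, -0.13, -0.04.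

N3 is the ring nitrogen at the fusion, bonded in the reactant to the methylene carbon C2, to the fusion carbon C1 and to the ring carbon C8. The calculation finds that among the labelled atoms N3 has become more negative by 0.18 e on the way to the transition state, more than any other.

About half of the shift in charge on the labelled atoms is done by the transition state.

Bond by bond, the Wiberg order (IAO basis, at B3LYP-D3(BJ)/def2-SVP) at the reactant end of the path, the transition state, the product end: C2-C1 0.01, 0.36, 0.86; C2-N3 0.97, 0.40, 0.02; C8-N3 1.20, 1.40, 1.75; C1-N6 1.54, 1.41, 1.07; N6-C7 1.30, 1.39, 1.75; C7-C8 1.56, 1.43, 1.13.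

C2 is the methylene carbon of the four-membered ring that sits on nitrogen, and C1 is the imidazole carbon between the two nitrogen atoms, the spiro centre of the product. For the two bonds at C2, among the bonds that form or break the one furthest along at the transition state is C2-N3, which breaks, at 60% of its change in bond order; the one least far along is C2-C1, which forms, at 41%.

N3 keeps its bond to C8, which is drawn as a double bond in the product.

Reactant end of the path, transition state, product end: in that order, the sum of the Wiberg orders of the changing bonds that end at one atom: N3 (C2-N3 and C8-N3): 2.17, 1.80, 1.77, the transition state's neither the lowest nor the highest of the three by as much as 0.10.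

For the passage of the methylene group from N3 to C1 the computed path has a barrier in electronic energy above the minimum at the reactant end of the path at ωB97M-V/def2-TZVP//B3LYP-D3(BJ)/def2-SVP in the gas phase that comes to 27.8 kcal/mol.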